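You have in front of you what the forecaster had: the structures, the bonds that change, the level, the medium and the question. What did it lack? Every number of the calculation. Here is the reaction as drawn: `CC(C)(CC/N=c1/c(-c2ccc(C(F)(F)F)cc2)[c:9]([O-:2])c1=O)C.c1(F)ccc([CH2:3][Br:7])cc1>>[CH2:3](c1ccc(cc1)F)[O:2][c:9]1c(=O)/c(c1-c1ccc(C(F)(F)F)cc1)=N\CCC(C)(C)C.[Br-:7]`.

Read the drawing with me. The substrate has a four-membered ring, which carries a carbonyl group, a carbon double-bonded to nitrogen, and an aryl ring with a trifluoromethyl group. O2 sits on C9 and bears the negative charge. In the fluorobenzyl bromide, C3 is the methylene carbon bonded to Br7. O2-C3 forms and C3-Br7 breaks. What happens here is a displacement of halide from an alkyl halide by an enolate-type oxyanion.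

What would you make of this with structures alone? The forecaster reasoned that O2 was a poor nucleophile for an anion. It reasoned that the charge was spread across the ring through the carbonyl group and the imine nitrogen, but it was mistaken about the carbonyl group, which is cross-conjugated: of the two, only the nitrogen shares the charge by resonance. It thought that the aryl ring with its trifluoromethyl group would draw away further density. The forecaster argued that O2 would have to give up part of this delocalisation to bond. These factors should raise the barrier. The forecaster thought that the benzylic position would offset this to some degree. A nucleophile this weak should need substantial departure of bromide before it bonded strongly. The forecaster expected C3-Br7 to be stretched at the transition state, and it expected O2-C3 to be long there. It guessed one figure for the barrier and one for each of these two lengths.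

Now to the calculation. Behind energies and coordinates stands OrbMol v2, a neural network potential. Values are gas-phase electronic energy, measured from the complex of the two partners, unless said otherwise. For this step the computation finds a barrier that comes to 21.6 kcal/mol. The blind guess of 16.0 kcal/mol for the barrier came out 5.6 kcal/mol too low. The path was traced from one starting conformer.

Next, the saddle point itself. Before we read its bonds, note that GFN2-xTB provided both the charges and the Wiberg bond orders. Which way does charge move between the partners? The substrate has given up charge at the saddle point, and the fluorobenzyl bromide has taken up charge at the transition state. How far have the bonds changed? The computed structure has O2-C3 with a bond order of 0.40 at the saddle, C3-Br7 with a bond order of 0.37 and C9-O2 with a bond order of 1.43.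

Turn to the distances, beginning with the bond that breaks. The reactant has C3-Br7 at 1.98 Å at the start of the path, and the saddle point has C3-Br7 measuring 2.64 Å in the transition state. The guess of 2.38 Å for C3-Br7 lay 0.26 Å too short.

And the bond that forms? The product has O2-C3 of length 1.47 Å at the end of the path, and the saddle point has O2-C3 of length 1.91 Å in the transition structure. The forecast of 2.00 Å for O2-C3 was 0.09 Å too long. The potential mimics ωB97M-V in def2-TZVPD.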